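What could the forecaster see, and what not? It saw the drawn reactant `[H]/[N:9]=[N:6]/[CH:4]([OH:10])[C:2](=O)[NH2:3]`, the drawn product `O=[C:2]([N:6]([NH2:9])[NH2:3])[CH:4]=[O:10]`, and which bonds change between them. It saw no energy, no length and no bond order.

The drawing itself says this. N6 sits between the terminal diazene nitrogen N9 and the carbinol carbon C4. C4 carries the hydroxyl group with O10 and H10, and it is joined to the amide carbon C2, which bears N3. On the way to the product C4-N6 breaks, C2-N6 forms, C2-N3 breaks and N3-N6 forms. The proton changes its place as well: O10-H10 breaks and N9-H10 forms. C4-O10 rises to a double bond, and N6-N9 drops to a single bond.

The forecaster reasoned, mistakenly, that a strong amide bond and a carbon-nitrogen bond would be traded for two weak nitrogen-nitrogen bonds on one nitrogen; in fact N6 and N9 are already bonded, and the trade is for N3-N6 and a new acyl bond, C2-N6. It expected the supposed exchange to cost much energy, so the transition state should look like the product. The forecaster argued that many bonds would have to reorganise in one motion, with poor overlap between the two nitrogens that must meet. From that it expected a very large barrier. The amide bond C2-N3 should then be stretched a long way, with N3 expected to lean toward N6. The forecaster thought the proton shift would be the cheapest part of the motion. It pictured H10 between O10 and N9, and it expected the proton to stand past the middle of its way.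

What has to be known to begin with? Whether the stationary point is a saddle point at all, and what moves in it. The optimised structure has a single imaginary frequency of 344i cm-1. Within that mode, C2-N3 makes up 72% of the stretching of the several forming and breaking bonds in the imaginary mode, and N3-N6 makes up 20% of the stretching of the several forming and breaking bonds in the imaginary mode.

How long is the amide bond there? It starts with C2-N3 measuring 1.35 Å at the reactant end of the path. The saddle point shows C2-N3 measuring 1.73 Å at the transition state. On this length, the forecast of 2.00 Å for C2-N3 is 0.27 Å longer than the calculated value.

Where is the proton? The hydroxyl bond begins with O10-H10 measuring 0.98 Å at the reactant end of the path, and the saddle point has O10-H10 measuring 1.86 Å at the transition state, beside N9-H10 measuring 1.03 Å. The forecast of 1.30 Å for O10-H10 is 0.56 Å shorter than the calculated value.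

Distances alone do not tell how much bonding is left. A convention is needed: the charges are IAO charges and the bond orders are of Wiberg's kind, in the IAO basis, at B3LYP-D3(BJ)/def2-SVP. For the proton, O10-H10 has covered 91% of the way to its product bond order at the transition state, and N9-H10 has covered 88% of the way to its product bond order. For the carbon that N6 leaves, C4-N6 has covered 98% of the way to its product bond order. For the carbon that N6 joins, C2-N6 has covered 76% of the way to its product bond order. The migrating amino group is the remaining question: C2-N3 has covered 61% of the way to its product bond order, and N3-N6 has covered 48% of the way to its product bond order. Over the whole set, the several forming and breaking bonds have made 77% of their change in bond order on average. As to the place of the saddle point on the path, the blind forecast that the transition state would be late holds: the transition state is late.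

How high does all this lie? An energy needs its frame: barriers are counted from the minimum at the reactant end of the path; unless something else is named they are given in electronic energy, in the gas phase, at ωB97M-V/def2-TZVP//B3LYP-D3(BJ)/def2-SVP. Between the two ends the calculation finds a 30.8 kcal/mol reaction energy in electronic energy between the minima at the two ends of the path at ωB97M-V/def2-TZVP//B3LYP-D3(BJ)/def2-SVP in the gas phase. The climb to the saddle point comes out as a barrier of 70.3 kcal/mol in electronic energy above the minimum at the reactant end of the path at ωB97M-V/def2-TZVP//B3LYP-D3(BJ)/def2-SVP in the gas phase. For the height, the blind forecast of 75.0 kcal/mol for the barrier in electronic energy above the minimum at the reactant end of the path at ωB97M-V/def2-TZVP//B3LYP-D3(BJ)/def2-SVP in the gas phase lies 4.7 kcal/mol over the calculated value.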